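`CC[C@:9]1(c2ccccc2F)[CH2:8][C:6](=O)[O:5]1`

An ethyl group and an ortho-fluorophenyl group sit on C9, its neighbour C8 is a methylene carbon, and C6 carries a carbonyl oxygen, in the step `CC[C@:9]1(c2ccccc2F)[CH2:8][C:6](=O)[O:5]1>>CC[C:9](c1ccccc1F)=[O:5].O=[C:6]=[CH2:8]`. As drawn, from left to right, this step is a [2+2] cycloreversion of a beta-lactone to a ketene and a carbonyl compound.

What does the reactant's ring contain? It has four members, running from C9 to C8, on to C6, on to O5 and back to C9. C9 bears four different groups here, which makes it the one stereocentre of the reactant.

Which bonds change? C8-C9 breaks, and O5-C6 breaks; these two ring bonds share no atom. C9-O5 rises to a double bond, and C8-C6 rises to a double bond.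

What are the two products? The fragment with C9 and O5 is an aryl ketone, in which C9 has three neighbours and is no stereocentre. The fragment with C8 and C6 is ketene, a chain of three atoms that runs from the methylene carbon C8 through C6 to oxygen.

Barriers are told in electronic energy, at B3LYP-D3(BJ)/def2-SVP; no structure was relaxed in a solvent model: each such model acts on the gas-phase geometries as they are; barriers are heights above the reactant at its lowest located minimum. This step has a barrier of 49.2 kcal/mol in a conductor-like polarizable continuum model of acetonitrile and one of 49.7 kcal/mol in the SMD (solvation model based on density) continuum model of acetonitrile; that makes a shift of +0.5 kcal/mol. With 167 steps of this class counted, the shifts centre on a median of +0.5 kcal/mol, with eight of ten inside +0.3 kcal/mol to +0.8 kcal/mol; this step is one of the counted; it lies within that span. Should a further step of the class come up, the barrier in the conductor-like model of acetonitrile plus 0.5 kcal/mol serves as the estimate of the one in the SMD model of acetonitrile, plus or minus 0.3 kcal/mol, the span's greatest distance from the median; the margin tells how well the one model's barrier can stand in for the other's, nothing on either model's accuracy; at 0.3 kcal/mol the margin is over half of the median's 0.5 kcal/mol: the rule says which way the barrier shifts rather than how far. For the step at hand, 49.2 kcal/mol plus 0.5 kcal/mol gives 49.7 kcal/mol, the very value computed in the SMD model of acetonitrile, to the tenth; the barrier in the conductor-like model of acetonitrile, left as it is, lies 0.5 kcal/mol from the value computed in the SMD model of acetonitrile.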